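How far from the double bond does the trifluoromethyl radical stand at the transition state? Keep that question in mind, class, and look at the reaction as drawn: `c1ccc(-c2noc(n2)[C:9]([C@H](O)CCCC)=[CH2:2])cc1.F[C:8](F)F>>C(C)CC[C@@H](O)[C:9]([CH2:2][C:8](F)(F)F)c1onc(n1)-c1ccccc1`. The drawing shows an attack of a carbon radical on the unsubstituted end of a vinyl arene.

Now read the labels with me. C8 is the radical carbon, and it carries three fluorine atoms. C2 is the methylene carbon of the substrate, doubly bonded to C9. What sits on C9? Two groups: a five-membered ring with two nitrogens and one oxygen, which carries a phenyl ring, and a carbon bearing a hydroxyl group and a butyl chain.

Which bonds must change? C2-C8 forms. C2-C9 drops to a single bond. In the product as drawn, the radical centre is C9.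

You now have two things to ask. How long is the forming bond at the saddle point? And how much has the double bond stretched there? The computed structure has C2-C8 of length 2.53 Å in the transition state and C2-C9 at 1.34 Å at the saddle point. Set beside those C2-C9 at 1.33 Å at the reactant end. And the other side of the step? There you find C2-C8 at 1.52 Å at the path's product end and C2-C9 at 1.49 Å at the product end.

How large is the barrier, then? A word on the energies: numbers mean gas-phase free energy (low modes after Grimme, 1 atm and 298 K), counted from the partners' complex. The neural network potential OrbMol v2 supplied both geometries and energies. For this addition the calculation yields a barrier of 2.3 kcal/mol. And where does the step finish? Computed, it has a reaction energy of -41.6 kcal/mol from start to end of the path. The start is one located arrangement of the partners, in one conformer, which need not be the lowest. The potential approximates ωB97M-V/def2-TZVPD.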